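Study note, kept for later. Bonds to track in `N#CC[C:9]1=[C:6](C(F)(F)F)[C@@H:1]2CC[C@H:4]1[C:8]2=[O:3]>>N#CC[C:9]1=[CH:4]CC[CH:1]=[C:6]1C(F)(F)F.[C-:8]#[O+:3]`: C1-C8 and C4-C8 break, and no bond forms between atoms that were apart. C1-C6 rises to a double bond, C9-C4 rises to a double bond, and C6-C9 drops to a single bond. C8-O3 goes from the drawn double bond of the ketone to the drawn triple bond of carbon monoxide.

Reading the reactant: C1, C6, C9, C4 and the two methylene carbons make a six-membered ring. C8 is a one-atom bridge between C1 and C4, and it carries O3. C6 holds the trifluoromethyl group and C9 holds the cyanomethyl group. The product ring keeps those six atoms, and its double bonds are C1-C6 and C9-C4.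

The step drawn here, read from left to right, is a cheletropic loss of carbon monoxide from a cyclic ketone to a diene.

The saddle point and the minima on both sides were optimised at B3LYP-D3(BJ)/def2-SVP, in gas phase. Every other level in these notes is a single point on those structures. Two things are open. How high is the saddle point above the reactant at each level? And how far does each number sit from the one at the geometry's own level?

Convention for these notes: barriers are counted from the reactant at its lowest located minimum; unless something else is named they are given in electronic energy, in the gas phase, at B3LYP-D3(BJ)/def2-SVP.

The geometry's own level has a 34.1 kcal/mol barrier in electronic energy above the reactant at its lowest located minimum at B3LYP-D3(BJ)/def2-SVP in the gas phase. Strip the dispersion term off and the calculation has a 34.8 kcal/mol barrier in electronic energy above the reactant at its lowest located minimum at B3LYP/def2-SVP//B3LYP-D3(BJ)/def2-SVP in the gas phase. Next comes a different functional with one basis set, which carries a 35.2 kcal/mol barrier in electronic energy above the reactant at its lowest located minimum at M06-2X/6-31G(d)//B3LYP-D3(BJ)/def2-SVP in the gas phase. Keeping that functional and changing the basis set brings a 34.3 kcal/mol barrier in electronic energy above the reactant at its lowest located minimum at M06-2X/def2-TZVP//B3LYP-D3(BJ)/def2-SVP in the gas phase.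

Now the other end of the step: the diene and carbon monoxide, each relaxed on its own, against the reactant. In the same order of levels, the calculation starts with a reaction energy of 9.5 kcal/mol in electronic energy between the separate, relaxed molecules of the two sides at B3LYP-D3(BJ)/def2-SVP in the gas phase. The second entry in my notes is a reaction energy of 5.2 kcal/mol in electronic energy between the separate, relaxed molecules of the two sides at B3LYP/def2-SVP//B3LYP-D3(BJ)/def2-SVP in the gas phase. The third is a reaction energy of 7.5 kcal/mol in electronic energy between the separate, relaxed molecules of the two sides at M06-2X/6-31G(d)//B3LYP-D3(BJ)/def2-SVP in the gas phase. The fourth is a reaction energy of 3.0 kcal/mol in electronic energy between the separate, relaxed molecules of the two sides at M06-2X/def2-TZVP//B3LYP-D3(BJ)/def2-SVP in the gas phase.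

Back to the barrier, this time as shifts against the geometry's own level. The dispersion term comes up for its own entry: at B3LYP-D3(BJ)/def2-SVP, in electronic energy, the D3(BJ) dispersion term moves the barrier, counted from the reactant at its lowest located minimum, by 0.7 kcal/mol, which counts as about the same. The entry for the triple-zeta end of the set closes the notes: in electronic energy in the gas phase, the change from B3LYP-D3(BJ)/def2-SVP to M06-2X/def2-TZVP//B3LYP-D3(BJ)/def2-SVP moves the barrier, counted from the reactant at its lowest located minimum, by 0.2 kcal/mol, which counts as about the same.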